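For the step `C(/c1[cH:4][cH:2][cH:1][c:5](c1)O)=C\C(O)=C\C(=O)/C=C/c1cccc(c1)O.[CH3:3]>>C(=O)(/C=C(O)/C=C/C1=[CH:4][CH:2][C@@H:1]([CH3:3])[C:5](=C1)O)/C=C/c1cccc(O)c1`, how high is the barrier and how long is C1-C3 at the saddle?

The forecaster was given the structures, the bonds that change, the level and the medium, and no number of the calculation. As drawn, the step is an attack of a small carbon radical at a carbon of a six-membered aromatic ring. In the reactant C1 is a ring carbon bearing one hydrogen and bonded to C2 and C5, and C5 bears a hydroxyl group. The methyl radical brings in C3. One bond forms, C1-C3, and none breaks. In the product C1 bears both C3 and its hydrogen, and C2 carries the unpaired electron as drawn.

The forecaster reasoned that the new bond would turn C1 into a tetrahedral ring carbon and give a cyclohexadienyl-type radical. It expected the ring to sacrifice its aromatic character in this step. The forecaster argued that C1 sat para to the ring carbon carrying the long unsaturated chain. It reasoned that the unpaired electron would reach that carbon and spread from there into the vinyl group and the conjugated enol-ketone system. Part of this stabilisation should be felt at the saddle point. The hydroxyl group on C5 should enrich C1 electronically, but the forecaster judged its effect to be small. With only hydrogen on C1, the approach should be free. A weak attraction between the radical and the large pi system should help the barrier further. The forecaster concluded that the barrier should stand below that of a plain benzene ring. It expected an early transition state, with C1-C3 slightly longer than on an unactivated ring.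

OrbMol v2 (a neural network potential) provided both geometries and energies. Gas-phase electronic energy is meant, counted from the isolated molecules.

The calculation gives the step a 6.7 kcal/mol barrier. The blind guess of 6.0 kcal/mol for the barrier turned out 0.7 kcal/mol too low. Over the whole step stands a -27.6 kcal/mol reaction energy, between the separated, relaxed molecules of the two sides. The path was followed from one starting conformer.

Now the geometry. Three ring bonds come first, with C2-C1 at 1.38 Å in the path's first minimum, C1-C5 measuring 1.39 Å at the path's start and C4-C2 measuring 1.39 Å in the path's first minimum. The same three bonds appear on the other side of the step with C2-C1 measuring 1.50 Å at the end of the path, C1-C5 measuring 1.50 Å at the product end and C4-C2 measuring 1.34 Å at the product end. The picture between them has C2-C1 of length 1.40 Å at the transition state, C1-C5 measuring 1.41 Å in the transition state and C4-C2 measuring 1.38 Å at the saddle point. The bond to the methyl carbon then shows C1-C3 at 2.27 Å at the saddle point. The guess of 2.31 Å for C1-C3 was 0.04 Å too long. The potential approximates ωB97M-V in def2-TZVPD. The energy of the separated reactants was raised by four tenths of a kcal/mol, to agree with DFT on steps of this kind.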